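`CNC(=O)/[CH:4]=[CH:6]/[O:7][CH2:1]/[CH:9]=[CH:3]\C`

A: The ring of reacting atoms at the transition state has six members, C4, C6, O7, C1, C9 and C3, in the reaction `CNC(=O)/[CH:4]=[CH:6]/[O:7][CH2:1]/[CH:9]=[CH:3]\C>>CNC(=O)[C@H:4]([C@@H:3](C)[CH:9]=[CH2:1])[CH:6]=[O:7]`.

B: What does the reactant look like as drawn?

A: An open chain with O7 between C6 and C1. C6 carries a double bond to C4, and C4 bears the amide group, whose nitrogen carries a methyl group. The methylene carbon C1 is joined to C9, and C9 carries a double bond to C3, which bears a methyl group.

B: And the arrangement at the two double bonds?

A: The amide group and O7 stand trans across the C4-C6 double bond. The methyl group on C3 and C1 stand cis across the C9-C3 double bond.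

B: Reading reactant against product, what has to break and what has to form?

A: O7-C1 breaks and C4-C3 forms, so as drawn one bond breaks and one bond forms. Each of the six atoms carries as many hydrogens in the product as in the reactant.

B: And the double bonds?

A: C4-C6 drops to a single bond and C6-O7 rises to a double bond, which gives an aldehyde group at C6. C9-C3 drops to a single bond and C1-C9 rises to a double bond, which leaves a vinyl group on C3.

B: What does the product carry at the new bond?

A: C4 holds the amide group, the aldehyde group and C3. C3 holds the methyl group and the vinyl group. Both atoms are stereocentres as drawn.

B: What shape has the saddle point?

A: In the calculation its ring of reacting atoms is a boat, and the amide carbonyl group is s-cis to the C4-C6 double bond.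

B: How high is the barrier of this rearrangement?

A: Each number in a solvent rests on single points at the gas-phase geometries, in electronic energy at B3LYP-D3(BJ)/def2-SVP, and is set against the gas phase; the barrier is counted from the minimum at the reactant end of the path; up to 0.5 kcal/mol counts as about the same. The calculation gives this step a barrier of 31.4 kcal/mol in the gas phase.

B: In acetonitrile the conductor-like model lowers the barrier by 1.6 kcal/mol and SMD lowers it by 1.0 kcal/mol.

A: In toluene the conductor-like model lowers the barrier by 0.8 kcal/mol and SMD lowers it by 0.4 kcal/mol: the second counts as about the same as in the gas phase.

B: Acetonitrile leaves the barrier 0.8 kcal/mol below where toluene leaves it, both in the conductor-like model.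

A: The charges are IAO charges.

B: The labelled atoms are C4, C6, O7, C1, C9 and C3 of the open chain in the reactant, and the bonds that change at them are C4-C3, O7-C1, C6-O7, C1-C9, C4-C6 and C9-C3.

A: At the transition state the labelled atoms bear 0.13 e more charge, signs aside, than at the reactant end of the path. In every 100 steps computed alike whose labelled atoms bear over 0.10 e more charge, signs aside, at the transition state, acetonitrile in the conductor-like model lowers the barrier in 71, raises it in 9 and leaves it about the same in 20: this step belongs to the 71 with the lower barrier; in SMD acetonitrile lowers this step's barrier.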